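In the diene `[CH2:3]=[CH:9][C:1](=[CH2:6])C` a methyl group sits on C1, an inner carbon, and the two ends C3 and C6 are methylene groups. In the quinone `O=C1[CH:2]=[CH:5]C(=O)C(F)=C1` the reacting atoms C2 and C5 each stand next to a carbonyl group, while the fluorine sits on the other double bond of the ring.

What has to happen? C3-C2 forms and C6-C5 forms. C3-C9 drops to a single bond, C1-C6 drops to a single bond, C2-C5 drops to a single bond, and C9-C1 rises to a double bond. The reacting atoms form a ring of six atoms at the transition state, which is endo. The whole step is `C[C:1]([CH:9]=[CH2:3])=[CH2:6].O=C1C=C(F)C(=O)[CH:5]=[CH:2]1>>C[C:1]1=[CH:9][CH2:3][C@@H:2]2C(=O)C=C(F)C(=O)[C@@H:5]2[CH2:6]1`.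

How high should the climb be? The forecaster reasoned that the methyl group pushes electron density toward the diene's ends. It reasoned that the two carbonyl groups and the remote fluorine leave the reacting double bond poor in electrons. Such a pairing was expected to bring the barrier below that of an unactivated diene and alkene.

How much energy should be set free? The forecaster argued that turning two pi bonds into two sigma bonds should release a lot. It thought that the quinone's lost cross-conjugation would take some of this back.

An energy needs its convention: barriers are counted from the separated molecules; unless something else is named they are given in electronic energy, in the gas phase, at ωB97M-V/def2-TZVP//B3LYP-D3(BJ)/def2-SVP. For this saddle point the calculation gives a 12.1 kcal/mol barrier in electronic energy above the separated molecules at ωB97M-V/def2-TZVP//B3LYP-D3(BJ)/def2-SVP in the gas phase. On the barrier, the blind forecast of 15.0 kcal/mol for the barrier in electronic energy above the separated molecules at ωB97M-V/def2-TZVP//B3LYP-D3(BJ)/def2-SVP in the gas phase came out 2.9 kcal/mol too high. The product side comes with a -46.0 kcal/mol reaction energy in electronic energy between the separate, relaxed molecules of the two sides at ωB97M-V/def2-TZVP//B3LYP-D3(BJ)/def2-SVP in the gas phase. The blind forecast of -36.0 kcal/mol for the reaction energy in electronic energy between the separate, relaxed molecules of the two sides at ωB97M-V/def2-TZVP//B3LYP-D3(BJ)/def2-SVP in the gas phase came out 10.0 kcal/mol too high.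

What does another kind of energy do to the same saddle point? Zero-point energy is the vibrational energy that a molecule keeps even in its lowest vibrational state. With it, going from electronic energy to electronic energy with zero-point energy at B3LYP-D3(BJ)/def2-SVP in the gas phase raises the barrier, counted from the separated molecules, by 1.6 kcal/mol. For the enthalpy, going from electronic energy to enthalpy at B3LYP-D3(BJ)/def2-SVP in the gas phase moves the barrier, counted from the separated molecules, by 0.9 kcal/mol, which counts as about the same. Then the free energy: going from electronic energy to free energy (harmonic, 1 atm) at B3LYP-D3(BJ)/def2-SVP in the gas phase raises the barrier, counted from the separated molecules, by 15.1 kcal/mol. With the low modes treated after Grimme, the result is a 27.7 kcal/mol barrier in free energy (low modes after Grimme, 1 atm) above the separated molecules at ωB97M-V/def2-TZVP//B3LYP-D3(BJ)/def2-SVP in the gas phase. Changing the standard state leads to a 25.2 kcal/mol barrier in free energy (harmonic, 1 M) above the separated molecules at ωB97M-V/def2-TZVP//B3LYP-D3(BJ)/def2-SVP in the gas phase.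

What do other levels say? Side by side, on the geometries optimised at B3LYP-D3(BJ)/def2-SVP, the saddle point's and those of the minima on both sides, the barrier in electronic energy above the separated molecules in the gas phase comes to 4.8 kcal/mol at B3LYP-D3(BJ)/def2-SVP, 4.5 kcal/mol at B3LYP-D3(BJ)/6-31G(d), 11.3 kcal/mol at M06-2X/def2-TZVP, 9.2 kcal/mol at ωB97X-D/def2-SVP and 12.1 kcal/mol at ωB97M-V/def2-TZVP. Against the geometry's own level, going from B3LYP-D3(BJ)/def2-SVP to B3LYP-D3(BJ)/6-31G(d)//B3LYP-D3(BJ)/def2-SVP, in electronic energy in the gas phase, moves the barrier, counted from the separated molecules, by 0.3 kcal/mol, which counts as about the same. Next, going from B3LYP-D3(BJ)/def2-SVP to ωB97X-D/def2-SVP//B3LYP-D3(BJ)/def2-SVP, in electronic energy in the gas phase, raises the barrier, counted from the separated molecules, by 4.4 kcal/mol. Finally, going from B3LYP-D3(BJ)/def2-SVP to M06-2X/def2-TZVP//B3LYP-D3(BJ)/def2-SVP, in electronic energy in the gas phase, raises the barrier, counted from the separated molecules, by 6.5 kcal/mol.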